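`Clc1cn[c:1](s1)[NH:2][C:3](=[O:5])[CH2:4]Cc1c(c(O)cc(O)c1Cl)C(OC)=O`

A methylene carbon, C4, and a carbonyl oxygen, O5, sit on C3 in `Clc1cn[c:1](s1)[NH:2][C:3](=[O:5])[CH2:4]Cc1c(c(O)cc(O)c1Cl)C(OC)=O`, molecule A, while N2 carries H2 and C1, a ring carbon of a chlorinated thiazole. In `C1c2s[c:11]([C:12](=[O:10])[NH:9][c:8]3ccccc3F)cc2CN(c2cc(-c3n(C)c4c(cccc4)n3)ccc2)C1`, molecule B, C12 likewise bears a carbonyl oxygen, O10, but its carbon partner is C11, a ring carbon of a thiophene fused to a nitrogen-containing ring, and N9 carries H9 and C8, a ring carbon of a phenyl group with fluorine on the neighbouring ring carbon. In each the step is a turn around the bond from carbon to nitrogen of an N-aryl amide. Both axes join a carbonyl carbon to a nitrogen holding a hydrogen and an aromatic ring. The surroundings differ on each end: a methylene chain in molecule A faces a thiophene ring in molecule B on the carbonyl side, and a thiazole faces a fluorophenyl group on the nitrogen side. The neural network potential OrbMol v2 produced energies and structures. In the first minimum C1 of molecule A stands on the side of O5, and in the second minimum H2 does. C3-N2 of molecule A reads 1.46 Å at the saddle, against 1.37 Å in the first minimum and 1.39 Å in the second minimum. A turn about C4-C3 of molecule A comes with the motion, and the group joined through N2-C1 of molecule A turns as well. Each molecule has one located transition state here, and more may exist. C8 and H9 of molecule B trade places: C8 is on the side of O10 in the first minimum, H9 in the second minimum. At the saddle point C12-N9 of molecule B comes to 1.45 Å; it is 1.37 Å in the first minimum and 1.38 Å in the second minimum. OrbMol v2 mimics ωB97M-V with def2-TZVPD. A turn about C11-C12 of molecule B comes with the motion, and N9-C8 of molecule B turns as well on the way. The scale is gas-phase electronic energy, from the starting minimum. The motion crosses a barrier of 17.7 kcal/mol for molecule A. Each barrier comes from one starting conformer only. The end of molecule A lies 4.7 kcal/mol above the start. Its counterpart is a saddle point 12.6 kcal/mol above the start for molecule B. Counted from the start, the final form of molecule B is 4.7 kcal/mol higher. Molecule A has the higher barrier, 5.1 kcal/mol above that of molecule B. Beyond C4, a further methylene leads in molecule A to a benzene ring bearing hydroxyl groups, chlorine and a methyl ester, whereas the fused ring system of molecule B bears, through its ring nitrogen, a phenyl group linked to a methylated benzimidazole. The molecules differ in more than the groups beside the axis.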